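`N[O:1][C:5](=[O:4])[CH:6]=[C:2](O)O`

Two bonds have to be dealt with: C2-O1 forms and C5-O1 breaks. In `N[O:1][C:5](=[O:4])[CH:6]=[C:2](O)O` the oxygen O1, which carries the amino group, is attached to the carbonyl carbon C5. In `N[O:1][C:2](O)(O)[CH:6]=[C:5]=[O:4]` the same oxygen stands on C2, the carbon that already bears two hydroxyl groups.

What happens to the carbon chain between these two positions? C6 lies between C5 and C2. As drawn, C2-C6 drops to a single bond and C5-C6 rises to a double bond. C5 keeps its double bond to O4 in both drawings, so the product has two double bonds meeting at C5.

Which atoms take part at the saddle point? O1 leaves C5 and arrives at C2, and C6 links these two carbons. At the saddle point the reacting atoms O1, C5, C6 and C2 form a ring of four atoms.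

How high does this migration lie, and on what footing are the energies counted? For all that comes next, the level is B3LYP-D3(BJ)/def2-SVP in the gas phase and the energies are given in electronic energy, unless something else is named; a barrier is counted from the minimum at the reactant end of the path. At the geometry's own level the calculation gives a barrier of 39.6 kcal/mol in electronic energy above the minimum at the reactant end of the path at B3LYP-D3(BJ)/def2-SVP in the gas phase. For the product side it gives a reaction energy of 18.4 kcal/mol in electronic energy between the minima at the two ends of the path at B3LYP-D3(BJ)/def2-SVP in the gas phase.

What does the same functional give when its dispersion term is left out? The calculation gives a barrier of 40.7 kcal/mol in electronic energy above the minimum at the reactant end of the path at B3LYP/def2-SVP//B3LYP-D3(BJ)/def2-SVP in the gas phase. With it goes a reaction energy of 18.8 kcal/mol in electronic energy between the minima at the two ends of the path at B3LYP/def2-SVP//B3LYP-D3(BJ)/def2-SVP in the gas phase.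

What does the next functional, with its own basis set, make of the same step? The calculation gives a barrier of 42.9 kcal/mol in electronic energy above the minimum at the reactant end of the path at M06-2X/def2-TZVP//B3LYP-D3(BJ)/def2-SVP in the gas phase. Held against the geometry's own level, going from B3LYP-D3(BJ)/def2-SVP to M06-2X/def2-TZVP//B3LYP-D3(BJ)/def2-SVP, in electronic energy in the gas phase, raises the barrier, counted from the minimum at the reactant end of the path, by 3.3 kcal/mol. The product side comes out as a reaction energy of 15.8 kcal/mol in electronic energy between the minima at the two ends of the path at M06-2X/def2-TZVP//B3LYP-D3(BJ)/def2-SVP in the gas phase.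

And the remaining functional? Here the calculation gives a barrier of 40.0 kcal/mol in electronic energy above the minimum at the reactant end of the path at ωB97M-V/def2-TZVP//B3LYP-D3(BJ)/def2-SVP in the gas phase, and beside it stands a reaction energy of 15.8 kcal/mol in electronic energy between the minima at the two ends of the path at ωB97M-V/def2-TZVP//B3LYP-D3(BJ)/def2-SVP in the gas phase. As for the difference, going from B3LYP-D3(BJ)/def2-SVP to ωB97M-V/def2-TZVP//B3LYP-D3(BJ)/def2-SVP, in electronic energy in the gas phase, moves the barrier, counted from the minimum at the reactant end of the path, by 0.4 kcal/mol, which counts as about the same.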